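A sceptic starts with the step as drawn: `N#CC/[CH:9]=[S+:7]/[O-:1].COC(=O)C[C:5]#[CH:8]>>COC(=O)C[C:5]1=[CH:8][O:1][S:7][C@@H:9]1CC#N`. On the left, C9 bears one hydrogen and a methylene that carries the cyano group. C9 is doubly bonded to S7, which holds a formal positive charge, and O1, bonded to S7, holds a formal negative charge. In the other reactant, C8 is the alkyne end with its hydrogen, and C5 bears a methylene that carries the ester group. Two bonds form, C9-C5 and O1-C8, and a ring of five atoms closes through C5, C8, O1, S7 and C9. C9-S7 drops to a single bond, and the triple bond C5-C8 is drawn double in the product.

The step drawn here, read from left to right, is a 1,3-dipolar cycloaddition of a sulfine (a thiocarbonyl oxide) to an alkyne. This sulfine has two forms, and this step starts from the one with the larger group on carbon across from the oxygen; its barrier and reaction energy count from that form alone.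

How high is the barrier of this step? And what has to be named before any figure for it means something: which kind of energy, counted from where, by which method, in which medium? To fix these, here the level is ωB97M-V/def2-TZVP//B3LYP-D3(BJ)/def2-SVP in the gas phase, energies are told in electronic energy and a barrier is measured from the separated molecules, save where something else is named. The calculation arrives at a barrier that comes to 18.9 kcal/mol above the separated molecules, in electronic energy at ωB97M-V/def2-TZVP//B3LYP-D3(BJ)/def2-SVP in the gas phase.

What happens once the vibrations enter the count? The answer is a barrier that comes to 20.3 kcal/mol above the separated molecules, in electronic energy with zero-point energy at ωB97M-V/def2-TZVP//B3LYP-D3(BJ)/def2-SVP in the gas phase. The enthalpy of activation is the enthalpy of the saddle point minus the enthalpy of the separated molecules. Its value here is a barrier that comes to 19.6 kcal/mol above the separated molecules, in enthalpy at ωB97M-V/def2-TZVP//B3LYP-D3(BJ)/def2-SVP in the gas phase. What of free energy? The computed value is a barrier that comes to 34.2 kcal/mol above the separated molecules, in free energy (harmonic, 1 atm) at ωB97M-V/def2-TZVP//B3LYP-D3(BJ)/def2-SVP in the gas phase. Does the treatment of the low modes matter? That treatment brings a barrier that comes to 34.5 kcal/mol above the separated molecules, in free energy (low modes after Grimme, 1 atm) at ωB97M-V/def2-TZVP//B3LYP-D3(BJ)/def2-SVP in the gas phase. And the standard state? With the harmonic treatment, the entry is a barrier that comes to 32.3 kcal/mol above the separated molecules, in free energy (harmonic, 1 M) at ωB97M-V/def2-TZVP//B3LYP-D3(BJ)/def2-SVP in the gas phase. With the low-mode treatment, it is a barrier that comes to 32.6 kcal/mol above the separated molecules, in free energy (low modes after Grimme, 1 M) at ωB97M-V/def2-TZVP//B3LYP-D3(BJ)/def2-SVP in the gas phase.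

How much hangs on the method? Keeping the structures of the saddle point and of the minima on both sides as B3LYP-D3(BJ)/def2-SVP gave them, the barrier in electronic energy above the separated molecules in the gas phase is 7.3 kcal/mol at B3LYP-D3(BJ)/def2-SVP, 17.3 kcal/mol at B3LYP/6-31G(d), 7.4 kcal/mol at PBE0-D3(BJ)/def2-SVP, 15.8 kcal/mol at ωB97X-D/6-311+G(d,p) and 18.9 kcal/mol at ωB97M-V/def2-TZVP. Taken one at a time, going from B3LYP-D3(BJ)/def2-SVP to B3LYP/6-31G(d)//B3LYP-D3(BJ)/def2-SVP, in electronic energy in the gas phase, raises the barrier, counted from the separated molecules, by 10.0 kcal/mol. Then, going from B3LYP-D3(BJ)/def2-SVP to PBE0-D3(BJ)/def2-SVP//B3LYP-D3(BJ)/def2-SVP, in electronic energy in the gas phase, moves the barrier, counted from the separated molecules, by 0.1 kcal/mol: the two values count as about the same. Lastly, going from B3LYP-D3(BJ)/def2-SVP to ωB97X-D/6-311+G(d,p)//B3LYP-D3(BJ)/def2-SVP, in electronic energy in the gas phase, raises the barrier, counted from the separated molecules, by 8.5 kcal/mol.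

What remains to be asked about a surrounding medium? For one solvent and its two continuum models, going from the gas phase to a conductor-like polarizable continuum model of acetonitrile at B3LYP-D3(BJ)/def2-SVP, in electronic energy, raises the barrier, counted from the separated molecules, by 6.6 kcal/mol. Beside this, going from the gas phase to the SMD (solvation model based on density) continuum model of acetonitrile at B3LYP-D3(BJ)/def2-SVP, in electronic energy, raises the barrier, counted from the separated molecules, by 6.0 kcal/mol. For a second solvent, going from the gas phase to a conductor-like polarizable continuum model of toluene at B3LYP-D3(BJ)/def2-SVP, in electronic energy, raises the barrier, counted from the separated molecules, by 3.5 kcal/mol. Its other model completes the pair: going from the gas phase to the SMD (solvation model based on density) continuum model of toluene at B3LYP-D3(BJ)/def2-SVP, in electronic energy, raises the barrier, counted from the separated molecules, by 3.3 kcal/mol.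

Where does the step lead once the saddle point is passed? The step has a reaction energy that comes to -58.0 kcal/mol between the minima at the two ends of the path, in electronic energy at B3LYP-D3(BJ)/def2-SVP in the gas phase. It also has a reaction energy that comes to -48.0 kcal/mol between the minima at the two ends of the path, in electronic energy at ωB97M-V/def2-TZVP//B3LYP-D3(BJ)/def2-SVP in the gas phase.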